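The bonds to be made in `Br[C:6]#[N+:7][O-:8].COC(=O)[C:2]#[C:9]c1ccccc1>>COC(=O)[c:2]1[c:6](Br)[n:7][o:8][c:9]1-c1ccccc1` are C6-C2 and O8-C9. The step drawn here, read from left to right, is a 1,3-dipolar cycloaddition of a nitrile oxide to an alkyne. One molecule, `[O-:8][N+:7]#[C:6]Br`, is built on the three atoms C6, N7 and O8: C6 carries the bromine and is triply bonded to N7, N7 bears a formal positive charge, and O8, singly bonded to N7, bears a formal negative charge. The other molecule, `COC(=O)[C:2]#[C:9]c1ccccc1`, is an alkyne substituted at both ends: C2 carries a methyl ester group through the ester's carbonyl carbon, and C9 carries a phenyl ring, so neither carbon of the triple bond C2-C9 has a hydrogen on it. The two alkyne carbons differ as drawn, and the reaction pairs them with the two ends of the nitrile oxide in one specific way: the carbon end, C6, is joined to the ester-bearing C2, and the oxygen end, O8, to the phenyl-bearing C9. C6-N7 goes from a triple bond to a double bond as drawn, and C2-C9 goes from a triple bond to a double bond as well. The formal charges on N7 and O8 are gone in the product, `COC(=O)[c:2]1[c:6](Br)[n:7][o:8][c:9]1-c1ccccc1`. New in it is a five-membered isoxazole ring: C6 now has bromine, C2 and N7 as its three neighbours, O8 stands between N7 and C9, and C9 bears the phenyl ring beside O8 and C2. Barriers from the separated molecules, in electronic energy, in the gas phase, on geometries optimised at B3LYP-D3(BJ)/def2-SVP. At B3LYP/def2-SVP this step's barrier is 14.0 kcal/mol, at B3LYP-D3(BJ)/def2-SVP 6.3 kcal/mol: a move by -7.7 kcal/mol. For that change the class's median is -6.9 kcal/mol over 138 steps computed alike; eight of ten lie between -8.5 kcal/mol and -5.2 kcal/mol; this step lies inside that span. The barrier at B3LYP-D3(BJ)/def2-SVP of a next step computed alike is estimated by its barrier at B3LYP/def2-SVP with the class's median added, give or take 1.7 kcal/mol: eight of ten or more of the counted steps lay inside. This step's own barriers, 14.0 kcal/mol at B3LYP/def2-SVP and 6.3 kcal/mol at B3LYP-D3(BJ)/def2-SVP, differ by 7.7 kcal/mol; the class's median added gives a sum of 7.1 kcal/mol, 0.8 kcal/mol away: within the allowance. The 138 steps counted include this step.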